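The forecaster could see the structures of the step and which bonds change; it could see no number from the calculation. The step as drawn is `[cH:4]1[c:5]([N+](=O)[O-])ccc[c:2]1COC(=O)C1[C@H](C(=C(NC=1c1ccccc1)C)C(=O)OCC)C#Cc1ccccc1.[CH3:6]>>N1C(C)=C([C@H](C#Cc2ccccc2)C(=C1c1ccccc1)C(OC[C:2]1C=CC=[C:5]([N+](=O)[O-])[C@@H:4]1[CH3:6])=O)C(=O)OCC`.

In the reactant, the six-membered ring at the left of the ester carries three labelled atoms. C5 bears the nitro group, C2 bears the methylene arm of the ester, and C4, a ring carbon with one hydrogen, lies between them. The methyl carbon C6 bonds to C4, so the new bond C4-C6 forms. C2-C4 and C5-C4 each drop to a single bond in the product as drawn. The change drawn is an attack of a small carbon radical at a ring carbon of a six-membered aromatic ring.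

How high should the barrier be? The forecaster reasoned that the cost would be a partial loss of aromatic stabilisation at C4, offset by the new carbon-carbon bond. Attack at C4 should place spin on C5, and the forecaster reasoned that the nitro group would take up part of it. The alkyl arm on C2 should give slight further stabilisation. The forecaster argued that a weakly nucleophilic methyl radical would gain a small polar contribution from an electron-poor ring. Both effects should lower the barrier relative to benzene. The two flanking substituents should add only a small penalty.

How long should the new bond be at the saddle point? The forecaster reasoned that a clearly exothermic addition would have an early transition state. It expected the forming bond to be still long and the ring only mildly distorted. The forecaster expected the nitro group to make the distance slightly longer than for benzene.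

How high is the barrier in the calculation? Both energies and geometries were taken from OrbMol v2, which is a neural network potential. For the energies, gas-phase electronic energy is meant, counted from the separated molecules. The addition of the methyl radical to C4 has a barrier that comes to 5.5 kcal/mol. The blind forecast of 6.5 kcal/mol for the barrier turned out 1.0 kcal/mol too high. The barrier comes from one initial conformer.

What does the whole step yield in energy? The addition as drawn carries a reaction energy that comes to -21.7 kcal/mol between the separated, relaxed molecules of the two sides.

What happens to the ring around C4? The two ring bonds at C4 come next, with C2-C4 of length 1.39 Å at the start of the path and a C5-C4 distance of 1.38 Å at the path's reactant end. The saddle point has C2-C4 of length 1.41 Å at the saddle and a C5-C4 distance of 1.40 Å at the transition state. Then come a C2-C4 distance of 1.50 Å at the product end and a C5-C4 distance of 1.49 Å at the product end of the path.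

What remains is the distance between the two reacting carbons. The new bond is placed by a C4-C6 distance of 1.55 Å in the path's last minimum and a C4-C6 distance of 2.24 Å at the saddle point. The forecast of 2.30 Å for C4-C6 came out 0.06 Å too long. The potential was trained to match ωB97M-V in def2-TZVPD. The energy of the separated reactants was raised by four tenths of a kcal/mol, to agree with DFT on steps of this kind.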